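`FC(F)[C:2](=[CH2:6])[CH2:4][S:8][C:7]#[N:9]>>FC(F)[C:2]([CH2:6][N:9]=[C:7]=[S:8])=[CH2:4]`

`O=C[C:2](=[CH2:6])[CH2:4][S:8][C:7]#[N:9]>>O=C[C:2]([CH2:6][N:9]=[C:7]=[S:8])=[CH2:4]`

The two reactions shown share their class: either one, taken from left to right as drawn, is a [3,3]-sigmatropic rearrangement of an allylic cyanate or thiocyanate to an isocyanate or isothiocyanate.

The difluoromethyl member and the formyl member share one labelled chain, C6, C2, C4, S8, C7, N9, and the same bond changes in it. On the left-hand side of each stands an allylic thiocyanate: C2 carries the terminal methylene group C6 by a double bond, and C4 is a methylene group bound to S8, which bears the cyano group of C7 and N9. On the right-hand side stands an allylic isothiocyanate, with its nitrogen N9 on C6 and with C4 as the terminal methylene group. The new bond is N9-C6, and S8-C4 is lost. C2-C6 drops to a single bond, while C4-C2 and C7-S8 each rise to a double bond. N9-C7 is triple on the left-hand side and double on the right-hand side. The one changed group is the substituent on C2: difluoromethyl in the difluoromethyl member, formyl in the formyl member. On both sides it sits directly on C2, an atom whose bonds change.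

A difference of 1.0 kcal/mol or less is too close to call; above that, the lower reaction energy is the more negative or less positive one; structures are not part of the comparison: reactants and products are the gas-phase ones in both media; what is compared throughout is the electronic reaction energy at B3LYP-D3(BJ)/def2-SVP; both reaction energies are defined alike: the difference between the reactant and the product, each at its lowest located minimum, with the left-hand side subtracted.

In the gas phase, -12.0 kcal/mol is computed as the reaction energy of the difluoromethyl member, -10.1 kcal/mol as that of the formyl member: the difluoromethyl member is lower in reaction energy by 1.9 kcal/mol.

The difluoromethyl member's reaction energy in a conductor-like polarizable continuum model of toluene amounts to -10.7 kcal/mol, the formyl member's to -9.3 kcal/mol: the difluoromethyl member is lower in reaction energy by 1.4 kcal/mol.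

Subtracting the difluoromethyl member's reaction energy from the formyl member's gives the energy of a formal exchange: the formyl member's reaction forwards, the difluoromethyl member's backwards.

As the medium changes, the difluoromethyl member's reaction energy shifts by +1.3 kcal/mol, the formyl member's by +0.8 kcal/mol; the difference was +1.9 kcal/mol and becomes +1.4 kcal/mol: a change of 0.5 kcal/mol.

From 147 reactions of this class 205 pairs were formed and counted: signs aside, the median is 1.5 kcal/mol for a reaction energy's shift and 0.2 kcal/mol for a difference's change, and 0.5 kcal/mol bounds the change in eight pairs out of ten; ranking is possible in the gas phase for 151 pairs: in the conductor-like model of toluene the ranking comes out the same in 143, opposite in none, too close to call in 8; this pair was itself counted.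

If a further pair from the class is to be judged, take the difference in the conductor-like model of toluene to be its value in the gas phase: within 0.5 kcal/mol of that value eight times out of ten; the ranking is kept in 143 of 151 ranked pairs; single reaction energies are shifted at least twice as much, 1.5 kcal/mol against 0.2 kcal/mol in the median; the accuracy of the continuum model is not what these counts test.

Carried over unchanged, this pair's difference would be off by 0.5 kcal/mol, within the 0.5 kcal/mol allowed; and the difluoromethyl member keeps the lower reaction energy from the gas phase to the conductor-like model of toluene.

How often such an estimate holds was counted on some computed cases of the class; for further cases it may hold less often.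

B3LYP-D3(BJ)/def2-SVP puts the gas-phase reaction energies too low: on the same geometries ωB97M-V/def2-TZVP gives -4.3 kcal/mol for the difluoromethyl member and -1.9 kcal/mol for the formyl member.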